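The carbons of the reacting ring carry their atom labels in the reaction as drawn: `COC(=O)c1ccc([C@@H:8]2[CH:9]=[CH:11][CH2:6][CH:3]=[CH:1]2)cc1>>COC(=O)c1ccc(-[c:8]2[cH:9][cH:11][cH:6][cH:3][cH:1]2)cc1.[H][H]`. The step drawn here, read from left to right, is a loss of dihydrogen from a cyclohexa-1,4-diene to an arene. On the product side one new bond stands, H8-H6, and two bonds of the reactant are gone, H8-C8 and C6-H6. The reactant is a methyl benzoate that carries, para to the ester group, a six-membered ring with two carbon-carbon double bonds. In that ring, C8 is the carbon joined to the benzoate ring; it bears one hydrogen, H8, and its ring neighbours are C9 and C1. C6 is linked to C8 through C9 and C11 on one side and through C3 and C1 on the other. C6 is a methylene carbon: it bears H6 and a second hydrogen. The double bonds of the reactant are C9-C11 and C3-C1. Two molecules stand on the product side. One is dihydrogen, made up of H8 and H6. The other is a methyl benzoate with a phenyl ring para to the ester group, and that phenyl ring is built from the six labelled carbons. In it, C8 bears the benzoate ring and no hydrogen, and C6 bears one hydrogen. C8-C9, C8-C1, C11-C6 and C6-C3, drawn single in the reactant, gain double-bond character. C9-C11 and C3-C1 are drawn as ring bonds of the arene. Both levels are run on one set of geometries, from B3LYP-D3(BJ)/def2-SVP; the comparison is of electronic energies in the gas phase; reaction energies are differences between the separate, relaxed molecules of the two sides. At B3LYP-D3(BJ)/def2-SVP this step's reaction energy is -5.3 kcal/mol; at B3LYP-D3(BJ)/def2-TZVP it is -7.1 kcal/mol; that is a shift of -1.8 kcal/mol. In this class, with 117 steps counted, the shift has its median at -1.9 kcal/mol; -2.1 kcal/mol to -1.6 kcal/mol holds eight of ten; among those counted, this step lies inside that span. As to a further step of the class, take 1.9 kcal/mol off its reaction energy at B3LYP-D3(BJ)/def2-SVP to estimate the one at B3LYP-D3(BJ)/def2-TZVP; the margin is 0.3 kcal/mol, as far as that span reaches from the median; that margin is on the change of level alone. For this step the rule yields -5.3 kcal/mol less 1.9 kcal/mol, that is -7.2 kcal/mol; at B3LYP-D3(BJ)/def2-TZVP the calculation gives -7.1 kcal/mol; the difference, 0.1 kcal/mol, is inside the margin.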